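I read the drawing before anything else: `C=C/[CH:2]=[N+:1](/C)[CH2-:4].C[C:5]#[C:3]c1ncco1>>C=C[C@H:2]1[N:1](C)[CH2:4][C:3](c2ncco2)=[C:5]1C`. C2 carries a vinyl group. C4 is a bare methylene end. N1 stands between them and bears a methyl group. On the alkyne, C5 bears a methyl group and C3 bears the oxazole ring. The second partner for the same alkyne is `[CH2:2]=[N+:1]([CH2-:4])C`, with hydrogen on C2 in place of the vinyl group. That is the one change, and I fix its position now: it stands directly on an atom that gains a bond. C2-C5 forms and C4-C3 forms. C2-N1, drawn double, drops to a single bond. C5-C3, a triple bond as drawn, is a double bond in the product. The product holds a ring of five atoms.

What did the structures lead the forecaster to think? The forecaster reasoned that the vinyl group would conjugate with the dipole and stabilize it. It reasoned that this stabilization would be given up as C2 becomes a saturated ring carbon. The forecaster thought that the vinyl group would also come close to the methyl group on C5. The forecaster concluded that the hydrogen member would have the lower barrier, and it guessed the size of the gap as well.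

Unless something else is named, barriers are counted from the complex of the two partners and given in electronic energy, in the gas phase, at ωB97M-V/def2-TZVP//B3LYP-D3(BJ)/def2-SVP. The blind forecast that the hydrogen member would have the lower barrier holds: the barrier in electronic energy above the complex of the two partners at ωB97M-V/def2-TZVP//B3LYP-D3(BJ)/def2-SVP in the gas phase for the vinyl member, 7.5 kcal/mol, is higher than that for the hydrogen member, 4.4 kcal/mol. On the size of the gap, the blind forecast of 3.0 kcal/mol for the gap by which the hydrogen member would lie below the other, both barriers taken in electronic energy above the complex of the two partners at ωB97M-V/def2-TZVP//B3LYP-D3(BJ)/def2-SVP in the gas phase, came out 0.1 kcal/mol too small, which counts as a hit. I write the comparison down once more as a plain result: the barrier in electronic energy above the complex of the two partners at ωB97M-V/def2-TZVP//B3LYP-D3(BJ)/def2-SVP in the gas phase of the vinyl member lies 3.1 kcal/mol above that of the hydrogen member.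

Now I go to the transition states, and I need my terms: by bond order is meant the Wiberg bond order in the IAO basis, by charge the IAO charge, at B3LYP-D3(BJ)/def2-SVP. I start with C2-C5, the bond on the atom that carries the change. At its dipole end, the charge on C2 at the transition state of the hydrogen member, -0.31 e, is more negative than that at the transition state of the vinyl member, -0.14 e. Then I go to C4-C3. C4 is the methylene end in both members. The vinyl member has C4 with a charge of -0.26 e at the transition state of the vinyl member, and the hydrogen member has C4 with a charge of -0.28 e at the transition state of the hydrogen member. What about the alkyne carbons and the progress of the forming bonds? The two members are about the same in the mean share of their change in bond order that the two forming bonds have made, the charge on C5 and the charge on C3, all at the transition state. How evenly do the bonds change? The synchronicity at the transition state of the hydrogen member, 0.77, is smaller than that at the transition state of the vinyl member, 0.85. Where do the saddle points sit on the path? The transition state is early in both members.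

I still have to ask where the step ends. The reaction energy in electronic energy between the minima at the two ends of the path at ωB97M-V/def2-TZVP//B3LYP-D3(BJ)/def2-SVP in the gas phase for the vinyl member, -77.9 kcal/mol, is higher than that for the hydrogen member, -84.8 kcal/mol.

One check remains, on the method used for the geometries. The hydrogen member comes to a barrier of 3.7 kcal/mol in electronic energy above the complex of the two partners at B3LYP-D3(BJ)/def2-SVP in the gas phase for the hydrogen member. The vinyl member comes to a barrier of 7.8 kcal/mol in electronic energy above the complex of the two partners at B3LYP-D3(BJ)/def2-SVP in the gas phase for the vinyl member.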